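The reactant `CN(C)[C:9]([O:3][C@H:4](CC#N)[CH:5]=[CH2:6])=[CH2:7]` is an allyl vinyl ether in outline. O3 links two carbons. On one side stands C9, which also bears the dimethylamino group and is doubly bonded to the methylene end C7. On the other side stands C4, a stereocentre that carries the cyanomethyl group and the vinyl group made of C5 and the methylene end C6.

The product `CN(C)[C:9](=[O:3])[CH2:7][CH2:6]/[CH:5]=[CH:4]/CC#N` shows what has to happen. C7-C6 forms. O3-C4 breaks. C9-O3 rises to a double bond, which turns C9 into the carbonyl carbon of a dimethylamide group, and C4-C5 rises to a double bond between the old stereocentre and its neighbour. C7-C9 drops to a single bond, and C5-C6 drops to a single bond. The six labelled atoms make up the whole event, and in the transition state they form a ring of six atoms with the chair shape.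

Several things are open. Does an intermediate lie between the two structures? Where on the path does the transition state stand? How high is it? And where along the way do the forming bond and the breaking bond each reach the midpoint of their change?

To follow bonds along a path, a measure is needed: the bond orders are of Wiberg's kind, in the IAO basis. For the energies, the level is B3LYP-D3(BJ)/def2-SVP in the gas phase and the energies are given in electronic energy, unless something else is named; a barrier is counted from the minimum at the reactant end of the path.

On the question of an intermediate, the path runs in one stage.

The place to look on the climb is the pair of methylene ends, C7 and C6, and the link from O3 to the stereocentre C4. In the computed path, 25% into the stretch of the path in which the bonds change, the electronic energy at B3LYP-D3(BJ)/def2-SVP in the gas phase stands at 15.1 kcal/mol above the minimum at the reactant end of the path; C7-C6 is 2.52 Å long (bond order 0.15), O3-C4 is 1.67 Å long (0.69).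

Where is the top? According to the calculation, the transition state lies at 40% of the stretch of the path in which the bonds change, and judged by how far the bond changes have come, the transition state is early.

How high is the top? The path's own level yields a barrier in electronic energy above the minimum at the reactant end of the path at B3LYP-D3(BJ)/def2-SVP in the gas phase that comes to 18.2 kcal/mol. A single-point energy on the same geometry puts beside it a barrier in electronic energy above the minimum at the reactant end of the path at ωB97M-V/def2-TZVP//B3LYP-D3(BJ)/def2-SVP in the gas phase that comes to 23.8 kcal/mol.

Next come the two midpoints. For the ether link, O3-C4 reaches half of its change at 41% of the stretch of the path in which the bonds change. For the new carbon-carbon link, C7-C6 reaches half of its change at 54% of that stretch.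

What remains is the product end, where the same two atom pairs are worth a look once again, now with the amide carbonyl and the new alkene drawn in place. There, 96% into the stretch of the path in which the bonds change, the electronic energy at B3LYP-D3(BJ)/def2-SVP in the gas phase stands at 14.7 kcal/mol below the minimum at the reactant end of the path; C7-C6 is 1.69 Å long (bond order 0.91), O3-C4 is 2.31 Å long (0.05).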